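`C[Si](C)(C)[C:7](/[CH:5]=[N:4]/C)=[C:1](\C)[CH3:9]>>C[Si](C)(C)/[C:7](=[CH:5]/[NH:4]C)[C:1](C)=[CH2:9]`

`CC(C)[C:7](/[CH:5]=[N:4]/C)=[C:1](\C)[CH3:9]>>CC(C)/[C:7](=[CH:5]/[NH:4]C)[C:1](C)=[CH2:9]`

Each of the two reactions drawn here, read from left to right, is a [1,5] sigmatropic shift of hydrogen from a methyl group, cis to the imine carbon and facing the lone pair of nitrogen, to the nitrogen of a 1-azadiene, giving a dienamine.

The two structures differ at one position: C7 carries a trimethylsilyl group in the trimethylsilyl member, attached through silicon, and an isopropyl group in the isopropyl member, attached through carbon. Each reactant holds an imine, with a methyl group on N4 and one hydrogen on C5. C5 is joined to C7, and C7 is double-bonded to C1, which bears two methyl groups. One of these, C9, carries the migrating hydrogen H9. In both members H9-N4 forms and H9-C9 breaks. C9-C1 rises to a double bond, and C7-C5 rises to a double bond. C1-C7 drops to a single bond, and C5-N4 drops to a single bond. The varied group therefore sits on the middle atom of the five-atom chain running from C9 through C1, C7 and C5 to N4. C7 neither gains nor loses a bond to any atom, and it stands two atoms from each end of the hydrogen's path. In each product, N4 bears the former H9 and its methyl group, C9 is a methylene end, and C1 keeps its other methyl group.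

At 1.0 kcal/mol or less a gap counts as too close to call; the level and the medium stay the same throughout: B3LYP-D3(BJ)/def2-SVP, in the gas phase; both kinds of energy rest on the geometries computed at B3LYP-D3(BJ)/def2-SVP, and the harmonic frequencies are computed there too; both members' barriers are counted from the reactant at its lowest located minimum; 298.15 K and 1 atm, ideal gas, are the conditions of the free energies.

In electronic energy, the trimethylsilyl member has a barrier of 22.2 kcal/mol and the isopropyl member one of 24.0 kcal/mol; the trimethylsilyl member's is the lower by 1.8 kcal/mol.

For the trimethylsilyl member the barrier in free energy is 20.1 kcal/mol, for the isopropyl member it is 23.1 kcal/mol: the two lie 3.0 kcal/mol apart, and the trimethylsilyl member has the lower barrier.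

The trimethylsilyl member's barrier moves by -2.1 kcal/mol from electronic energy to free energy, the isopropyl member's by -0.9 kcal/mol; the gap between the two, counted as the isopropyl member's barrier less the trimethylsilyl member's, changes from +1.8 kcal/mol to +3.0 kcal/mol, by 1.2 kcal/mol.

For the 59 pairs counted in this class, which 47 reactions make up, 1.9 kcal/mol is the median size of a barrier's move and 0.4 kcal/mol that of a gap's; eight of ten gaps move by 0.9 kcal/mol or less; 44 of the pairs have a gap that is called in electronic energy: in free energy the order is kept in 44 of these, turned round in none and too close to call in none; this pair is one of those counted.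

When a further pair of the class is taken up, carry the gap over from electronic energy to free energy unchanged and allow 0.9 kcal/mol, which covers eight cases of ten; a single barrier is another matter: its median move, 1.9 kcal/mol, is at least twice the gap's, 0.4 kcal/mol; how true the harmonic treatment is lies outside these numbers.

For this pair the gap's move is 1.2 kcal/mol: beyond the 0.9 kcal/mol that covers eight cases of ten; the pair's order holds: the trimethylsilyl member has the lower barrier in electronic energy and in free energy.

How often such an estimate holds was counted on some computed cases of the class; for further cases it may hold less often.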